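A: The bonds in question carry their labels in `N#C[C:4]1=[CH:8][C@H:2]2[CH:3]=[CH:10][C@:5]1(c1ccccc1)[CH2:7][CH2:9]2>>N#C[c:4]1[c:5](-c2ccccc2)[cH:10][cH:3][cH:2][cH:8]1.[CH2:9]=[CH2:7]`: C5-C7 and C2-C9 have to break.

B: And what has to be made?

A: C7 and C9 are the two methylene carbons of the bridge, joined to each other, and C9-C7 rises to a double bond. They leave as `C=C`. The six-membered ring of C2, C3, C10, C5, C4 and C8 remains, with the cyano group on C4 and the phenyl group on C5, and it ends as the arene `N#Cc1ccccc1-c1ccccc1`.

B: So how would you name the step?

A: The step drawn here, read from left to right, is a retro-Diels-Alder loss of an alkene from a bicyclooctadiene to an arene.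

B: Where does the geometry of the saddle point come from?

A: The saddle point and the minima on both sides were optimised at B3LYP-D3(BJ)/def2-SVP, and every other level is a single point on those geometries.

B: Then two questions are open. How high is the saddle point, and how far does that number differ from level to level?

A: Throughout, the level is B3LYP-D3(BJ)/def2-SVP in the gas phase, the energies are given in electronic energy and a barrier is counted from the reactant at its lowest located minimum, unless something else is named. The geometry's own level has a 27.7 kcal/mol barrier in electronic energy above the reactant at its lowest located minimum at B3LYP-D3(BJ)/def2-SVP in the gas phase.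

B: And the single points, one level at a time?

A: The first of them brings a 28.2 kcal/mol barrier in electronic energy above the reactant at its lowest located minimum at B3LYP/6-31G(d)//B3LYP-D3(BJ)/def2-SVP in the gas phase.

B: The next one?

A: Here the calculation has a 32.0 kcal/mol barrier in electronic energy above the reactant at its lowest located minimum at M06-2X/6-311+G(d,p)//B3LYP-D3(BJ)/def2-SVP in the gas phase.

B: And the remaining level?

A: It brings a 36.7 kcal/mol barrier in electronic energy above the reactant at its lowest located minimum at ωB97X-D/def2-SVP//B3LYP-D3(BJ)/def2-SVP in the gas phase.

B: Now the two ends of the step. What lies between the reactant and the two products at each of these levels?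

A: The geometry's own level has a reaction energy of -4.0 kcal/mol in electronic energy between the separate, relaxed molecules of the two sides at B3LYP-D3(BJ)/def2-SVP in the gas phase. The first single point brings a reaction energy of -13.0 kcal/mol in electronic energy between the separate, relaxed molecules of the two sides at B3LYP/6-31G(d)//B3LYP-D3(BJ)/def2-SVP in the gas phase. The second one has a reaction energy of -0.5 kcal/mol in electronic energy between the separate, relaxed molecules of the two sides at M06-2X/6-311+G(d,p)//B3LYP-D3(BJ)/def2-SVP in the gas phase. The third brings a reaction energy of 3.4 kcal/mol in electronic energy between the separate, relaxed molecules of the two sides at ωB97X-D/def2-SVP//B3LYP-D3(BJ)/def2-SVP in the gas phase.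

B: Back to the saddle point. How far does each single point stand from the geometry's own level, in the same order?

A: Going from B3LYP-D3(BJ)/def2-SVP to B3LYP/6-31G(d)//B3LYP-D3(BJ)/def2-SVP, in electronic energy in the gas phase, moves the barrier, counted from the reactant at its lowest located minimum, by 0.5 kcal/mol: the two values count as about the same.

B: The second?

A: Going from B3LYP-D3(BJ)/def2-SVP to M06-2X/6-311+G(d,p)//B3LYP-D3(BJ)/def2-SVP, in electronic energy in the gas phase, raises the barrier, counted from the reactant at its lowest located minimum, by 4.3 kcal/mol.

B: And the third?

A: Going from B3LYP-D3(BJ)/def2-SVP to ωB97X-D/def2-SVP//B3LYP-D3(BJ)/def2-SVP, in electronic energy in the gas phase, raises the barrier, counted from the reactant at its lowest located minimum, by 9.0 kcal/mol.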